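`O=[C:9]1[CH2:4][C@@H:7](C2CC2)[O:8]1`

The bonds in question are C4-C7 and O8-C9, in the reaction as drawn: `O=[C:9]1[CH2:4][C@@H:7](C2CC2)[O:8]1>>O=[C:9]=[CH2:4].C1CC1[CH:7]=[O:8]`. As drawn, from left to right, this step is a [2+2] cycloreversion of a beta-lactone to a ketene and a carbonyl compound. The reactant `O=[C:9]1[CH2:4][C@@H:7](C2CC2)[O:8]1` has a four-membered ring made of three carbons and one oxygen, and a cyclopropyl group stands on that ring. Within the ring, C9 is the carbonyl carbon and is bonded to the ring oxygen O8. C4 is a methylene carbon, and C7 carries the cyclopropyl group and one hydrogen. C7 is a stereocentre as drawn. On the product side, C4-C7 and O8-C9 are gone, and no bond joins two atoms that were unbonded in the reactant. C4-C9 rises to a double bond, which gives the ketene `[CH2:4]=[C:9]=O`, with C4 as its methylene end. C7-O8 rises to a double bond, which gives the aldehyde `[O:8]=[CH:7]C1CC1`, with C7 as its carbonyl carbon. As drawn in that aldehyde, C7 is no longer a stereocentre. Both reaction energies are differences between the separate, relaxed molecules of the two sides, product side less reactant side; in this class one molecule becomes two; the geometries, the harmonic frequencies and the energies all come from one level, B3LYP-D3(BJ)/def2-SVP in the gas phase; 298.15 K, every species an ideal gas at 1 atm. This step has an electronic reaction energy of 28.4 kcal/mol; in free energy it stands at 10.9 kcal/mol: a correction of -17.5 kcal/mol. By itself the entropy term is -13.5 kcal/mol: each of the two products has translation and rotation of its own, where the one reactant had a single share; zero-point energy and thermal enthalpy make up the other -4.0 kcal/mol of the correction. Whatever the class, over 8,144 computed steps in which one molecule becomes two, the largest with 24 non-hydrogen atoms, the median of the corrections is -15.1 kcal/mol and four in five fall between -17.1 kcal/mol and -13.3 kcal/mol; for a similar step of a class not counted here: take 15.1 kcal/mol off its electronic reaction energy; margin 2.0 kcal/mol. That margin comes from the steps counted, most of which lose a small molecule, and does not hold for every class: many steps that split a molecule take off about 18 kcal/mol. For the 167 steps counted in this class alone the correction has a median of -17.5 kcal/mol and spans -18.4 kcal/mol to -16.9 kcal/mol in four cases of five; this step's own correction lies inside that range. With the class known, take 17.5 kcal/mol off a further step's electronic reaction energy to get the one in free energy, with a margin of 0.9 kcal/mol, as far as that range reaches from the median; such a margin covers the correction alone and says nothing of how accurate either reaction energy is. This step by the coarser rule: 13.3 kcal/mol, against 10.9 kcal/mol from the calculation, a gap of 2.4 kcal/mol, outside that rule's margin of 2.0 kcal/mol. With the class's median, 28.4 kcal/mol less 17.5 kcal/mol, the estimate for this step, 10.9 kcal/mol, meets the computed value to the tenth; here the class's rule comes nearer.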